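`CC(=O)c1ccc([C@@H:5]([CH:2]=[CH2:3])[S:1][C:9]#[N:6])cc1`

N6-C3 has to be made and S1-C5 has to be broken in the step `CC(=O)c1ccc([C@@H:5]([CH:2]=[CH2:3])[S:1][C:9]#[N:6])cc1>>CC(=O)c1ccc(/[CH:5]=[CH:2]/[CH2:3][N:6]=[C:9]=[S:1])cc1`. The step drawn here, read from left to right, is a [3,3]-sigmatropic rearrangement of an allylic cyanate or thiocyanate to an isocyanate or isothiocyanate. In the reactant, C5 carries a hydrogen, the benzene ring with its acetyl group, S1 and C2, and C2 is joined to C3 by a double bond at the terminal methylene end of the vinyl group. S1 is bonded to C9, and C9 is joined to N6 by a triple bond, which leaves N6 at the open end of the thiocyanate group. In the product, N6 is bonded to C3, the chain of C5, C2 and C3 has its double bond between C5 and C2 with trans geometry as drawn, and S1 is bonded to C9 alone. As drawn, C2-C3 drops to a single bond, C5-C2 rises to a double bond, C9-S1 rises to a double bond, and N6-C9 goes from a triple to a double bond. The reacting atoms S1, C5, C2, C3, N6 and C9 form a ring of six atoms at the transition state. The ring and the acetyl group are drawn alike on both sides.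

The path can now be followed from the reactant end to the product end. What follows is electronic energy at B3LYP-D3(BJ)/def2-SVP in the gas phase wherever nothing else is named, with each barrier counted from the minimum at the reactant end of the path. By bond order is meant the Wiberg bond order in the IAO basis. The bonds to watch are N6-C3 and S1-C5: the point at 24% of the stretch of the path in which the bonds change has an electronic energy at B3LYP-D3(BJ)/def2-SVP in the gas phase of 9.3 kcal/mol above the minimum at the reactant end of the path, with 2.67 Å for N6-C3 (bond order 0.06), 2.34 Å for S1-C5 (0.55). How high is the transition state above the reactant end? The calculation gives a barrier of 12.1 kcal/mol in electronic energy above the minimum at the reactant end of the path at B3LYP-D3(BJ)/def2-SVP in the gas phase. Beside it stands a barrier of 22.7 kcal/mol in electronic energy above the minimum at the reactant end of the path at ωB97M-V/def2-TZVP//B3LYP-D3(BJ)/def2-SVP in the gas phase. Where does the transition state lie on the way? The two forming and breaking bonds have made 46% of their change in bond order at the transition state, on average: by that measure (under 40% early, over 60% late) it is central; where it lies on the way, in per cent of the stretch, is another measure. Counted along the stretch, 50% of the stretch of the path in which the bonds change lies before the transition state. Do S1-C5 and N6-C3 change together, or one after the other? Along the path N6-C3 lags behind S1-C5. S1-C5 has made half of its change by 34% of the stretch of the path in which the bonds change, and N6-C3 has made half of its change by 64% of that stretch. Along the path the bonds change in one stage. Then the bonds to read once more are N6-C3 and S1-C5: the point at 99% of the stretch of the path in which the bonds change has an electronic energy at B3LYP-D3(BJ)/def2-SVP in the gas phase of 6.6 kcal/mol below the minimum at the reactant end of the path, with 1.50 Å for N6-C3 (bond order 0.91), 3.13 Å for S1-C5 (0.02). At 99% of that stretch the path is not yet at its end: the energy there lies 9.9 kcal/mol above the minimum at the product end of the path. The step has a reaction energy in electronic energy between the minima at the two ends of the path at B3LYP-D3(BJ)/def2-SVP in the gas phase that comes to -16.5 kcal/mol. With the geometries unchanged, a better level, ωB97M-V/def2-TZVP, gives this step a reaction energy of -7.2 kcal/mol.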